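Start from the drawing: `COC[N:5]=[N+:1]=[N-:2].COC(=O)O[CH:8]=[C:7](C)C>>COC[N:5]1[N:1]=[N:2][C@H:8](OC(=O)OC)[C:7]1(C)C`. On the left, N5 of the azide carries a methoxymethyl group, and N2 is the terminal nitrogen at the other end of the chain through N1. In the alkene, C7 bears two methyl groups, whereas C8 bears one hydrogen and the oxygen of a carbonate group.

What changes between the two sides? Two bonds form, N5-C7 and N2-C8, and both C7-C8 and N5-N1 drop to single bonds. The product holds a ring of five atoms. As drawn, from left to right, this step is a 1,3-dipolar cycloaddition of an azide to an alkene.

How high is the saddle point on the way from the azide and the alkene to that ring? The setting, unless another is named: electronic energy, ωB97M-V/def2-TZVP//B3LYP-D3(BJ)/def2-SVP, the gas phase, with a barrier measured from the separated molecules. The calculation gives a barrier of 24.8 kcal/mol in electronic energy above the separated molecules at ωB97M-V/def2-TZVP//B3LYP-D3(BJ)/def2-SVP in the gas phase.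

From where is that height counted? A second start leads to a barrier of 28.1 kcal/mol in electronic energy above the complex of the two partners at ωB97M-V/def2-TZVP//B3LYP-D3(BJ)/def2-SVP in the gas phase. Counted from the complex of the two partners the barrier in electronic energy at B3LYP-D3(BJ)/def2-SVP in the gas phase is 4.9 kcal/mol higher than counted from the separated molecules. Keep basis-set superposition in mind: with a double-zeta basis, partners that sit close use each other's basis functions, so the complex and the saddle point both come out a few kcal/mol too low relative to the separated molecules.

What becomes of the number when the geometries stay and the level changes? On the geometries optimised at B3LYP-D3(BJ)/def2-SVP, the saddle point's and those of the minima on both sides, the barrier in electronic energy above the separated molecules in the gas phase comes to 17.2 kcal/mol at B3LYP-D3(BJ)/def2-SVP, 23.4 kcal/mol at M06-2X/6-311+G(d,p), 27.8 kcal/mol at M06-2X/def2-TZVP, 21.6 kcal/mol at ωB97X-D/def2-SVP and 24.8 kcal/mol at ωB97M-V/def2-TZVP. For the first comparison, from B3LYP-D3(BJ)/def2-SVP to M06-2X/6-311+G(d,p)//B3LYP-D3(BJ)/def2-SVP the barrier, counted from the separated molecules, rises by 6.2 kcal/mol; both barriers are in electronic energy in the gas phase. In the second, from B3LYP-D3(BJ)/def2-SVP to M06-2X/def2-TZVP//B3LYP-D3(BJ)/def2-SVP the barrier, counted from the separated molecules, rises by 10.6 kcal/mol; both barriers are in electronic energy in the gas phase. In the third, from B3LYP-D3(BJ)/def2-SVP to ωB97X-D/def2-SVP//B3LYP-D3(BJ)/def2-SVP the barrier, counted from the separated molecules, rises by 4.4 kcal/mol; both barriers are in electronic energy in the gas phase.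

What does a continuum medium do to the count? Four models answer this, one after another. To begin with, going from the gas phase to a conductor-like polarizable continuum model of acetonitrile at B3LYP-D3(BJ)/def2-SVP, in electronic energy, raises the barrier, counted from the separated molecules, by 1.2 kcal/mol. Next, going from the gas phase to the SMD (solvation model based on density) continuum model of acetonitrile at B3LYP-D3(BJ)/def2-SVP, in electronic energy, moves the barrier, counted from the separated molecules, by 0.5 kcal/mol: the two values count as about the same. Then, going from the gas phase to a conductor-like polarizable continuum model of toluene at B3LYP-D3(BJ)/def2-SVP, in electronic energy, moves the barrier, counted from the separated molecules, by 0.8 kcal/mol: the two values count as about the same. Finally, going from the gas phase to the SMD (solvation model based on density) continuum model of toluene at B3LYP-D3(BJ)/def2-SVP, in electronic energy, moves the barrier, counted from the separated molecules, by 0.5 kcal/mol: the two values count as about the same.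

Where does the step lead, once the ring has closed? The step has a reaction energy that comes to -20.4 kcal/mol in electronic energy between the minima at the two ends of the path at B3LYP-D3(BJ)/def2-SVP in the gas phase. It also has a reaction energy that comes to -24.8 kcal/mol in electronic energy between the minima at the two ends of the path at ωB97M-V/def2-TZVP//B3LYP-D3(BJ)/def2-SVP in the gas phase.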